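`C(#N)c1c(c([c:8]([NH:5][C:7](=[O:9])[c:3]2c(=[O:6])oc3ccccc3[cH:2]2)[c:4](F)c1F)F)F`

The part that moves is the bond C7-N5, which joins the carbonyl carbon C7 to the nitrogen N5. It sits in this molecule: `C(#N)c1c(c([c:8]([NH:5][C:7](=[O:9])[c:3]2c(=[O:6])oc3ccccc3[cH:2]2)[c:4](F)c1F)F)F`. N5 carries H5 and, through C8, an aryl ring bearing four fluorine atoms and a cyano group. C7 carries O9 and, through C3, a coumarin ring whose lactone carbonyl oxygen is O6. No bond forms or breaks: this is a rotation about the carbon-nitrogen bond in an N-aryl amide. Turning about this bond carries H5 and the aryl ring past the carbonyl group. Behind both geometries and energies stands OrbMol v2 (a neural network potential).

A forecaster read the start as the strained cis-type amide, with H5 on the side of O9 and the electron-poor aryl ring pushed against the coumarin ring. The finish looked like the ordinary trans-type form, in which H5 pointed at O6 and could close a hydrogen bond, made stronger by the acidity that the withdrawing ring gave to that hydrogen. The forecaster therefore judged the change clearly downhill, adding the customary trans preference to the gain from that contact and the relief of crowding. For the barrier, the reasoning ran that the ring pulled electron density from nitrogen away from the carbonyl and weakened the partial double bond. At the saddle point the turned nitrogen lone pair could still donate into the ring, and the aroyl conjugation eased the demand on nitrogen, so the forecaster placed the barrier under that of simple amides, the more so from a raised start. C7-N5 was taken to lose its double-bond character at the top and to approach a single-bond distance.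

H5 and C8 trade places: H5 is on the side of O9 at the outset, C8 at the finish. The potential approximates ωB97M-V in def2-TZVPD. The dihedral angle O9-C7-N5-H5 runs from about 20° at the outset to 122° at the top and to about 170° at the finish; the torsion O9-C7-N5-C8 is about -175° at the outset, -108° at the top and about 0° at the finish. At the top H5 and C8 straddle the carbonyl plane and lean away from O9. A turn about C8-N5 comes with the motion: the tilt about C8-N5, counted from flat, goes from about 55° at the outset to about 25° at the top and to about 55° at the finish. C7-C3 turns as well on the way: the twist about C7-C3 (zero when flat) goes from about 40° at the outset to about 25° at the top and to about 5° at the finish. At the outset the angle sum at N5 is 359°, at the top about 340°, at the finish 359°. H5···O6 runs from 3.7 Å through 2.2 Å at the top to 1.9 Å. C7-N5 reads 1.44 Å at the top, against 1.38 Å at the outset and 1.37 Å at the finish. At the outset C7-C3 is 1.50 Å, at the top 1.49 Å, at the finish 1.50 Å.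

Barriers count from the starting minimum, in gas-phase electronic energy. The path crosses a saddle point 9.6 kcal/mol above the start. One initial conformer stands behind the barrier. Counted from the start, the final form is 6.7 kcal/mol lower, and the profile carries a barrier of 16.3 kcal/mol for the way back. Only one of the two paths over the top was calculated. The forecast can now be set against these values. For the barrier the guess was 11.0 kcal/mol, 1.4 kcal/mol too high. The guess for the end minus the start, -8.0 kcal/mol, ended up 1.3 kcal/mol too low. On the axis at the saddle point the forecaster named 1.43 Å, which is 0.01 Å too short.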